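`CN(C)C(=O)[C:8]([CH2:6][O:5][CH:2]=[CH2:1])=[CH2:7]>>CN(C)C(=O)[C:8](=[CH2:6])[CH2:7][CH2:1][CH:2]=[O:5]`

`OC[C:8]([CH2:6][O:5][CH:2]=[CH2:1])=[CH2:7]>>OC[C:8](=[CH2:6])[CH2:7][CH2:1][CH:2]=[O:5]`

Taken from left to right as drawn, the one reaction is a Claisen-type [3,3]-sigmatropic rearrangement of an allyl vinyl or allyl aryl ether, sulfide or amine and so is the other.

Same in both reactions: the left-hand side is an open-chain ether. O5 carries the vinyl unit C1-C2 on one side and the methylene carbon C6 on the other; C6 is bonded to C8, and C8 carries the methylene end C7 by a double bond. The right-hand side is an open-chain aldehyde, with C2 as the carbonyl carbon and O5 as its oxygen. Its chain runs C2, C1, C7, C8, and C6 is now the methylene end on C8. C1-C7 forms, a bond the left-hand side does not have. O5-C6 breaks. C2-O5 rises to a double bond, and so does C6-C8. C1-C2 drops to a single bond, and so does C8-C7. The one group that is changed is the substituent on C8: the dimethylcarbamoyl member has a dimethylcarbamoyl group there, joined through its carbonyl carbon, and the hydroxymethyl member has a hydroxymethyl group, joined through its methylene carbon. On each side of each reaction that group stands on C8, an atom in the reacting chain, next to C6 and C7.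

The four reaction energies are electronic energies, computed for the gas phase; one definition serves both members: right-hand side less left-hand side, taken between the reactant and the product, each at its lowest located minimum; lower means more negative or less positive, and a lower member is named only where the two differ by more than 1.0 kcal/mol; at neither level is a structure relaxed again: reactants and products stand as optimised at B3LYP-D3(BJ)/def2-SVP.

For the reaction energy at B3LYP/def2-SVP the calculation returns -16.6 kcal/mol for the dimethylcarbamoyl member and -18.5 kcal/mol for the hydroxymethyl member, so that the hydroxymethyl member lies 1.9 kcal/mol lower.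

The dimethylcarbamoyl member has a reaction energy of -19.5 kcal/mol at B3LYP-D3(BJ)/def2-SVP, the hydroxymethyl member one of -20.1 kcal/mol, 0.6 kcal/mol from each other: no lower member is named.

The difference, the hydroxymethyl member's reaction energy less the dimethylcarbamoyl member's, is what a formal exchange would cost or give: the hydroxymethyl member's reaction forwards together with the dimethylcarbamoyl member's backwards.

Between B3LYP/def2-SVP and B3LYP-D3(BJ)/def2-SVP the shifts in reaction energy are -2.9 kcal/mol for the dimethylcarbamoyl member, -1.6 kcal/mol for the hydroxymethyl member; with its sign, the difference is -1.9 kcal/mol before and -0.6 kcal/mol after the change, 1.3 kcal/mol apart.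

For 1,479 pairs from 1,517 reactions of the class, this change of level shifts a reaction energy by 1.5 kcal/mol and the difference within a pair by 0.7 kcal/mol, median sizes; in eight pairs out of ten the difference changes by at most 1.5 kcal/mol; a lower member is named at B3LYP/def2-SVP in 1,088 pairs; at B3LYP-D3(BJ)/def2-SVP that member stays lower in 931, gives way in 5, and the call is too close in 152; that count includes this pair.

Given a further pair from this class, estimate the difference at B3LYP-D3(BJ)/def2-SVP by the one at B3LYP/def2-SVP; eight times out of ten the two lie within 1.5 kcal/mol; the ranking is kept in 931 of 1,088 ranked pairs; the 0.7 kcal/mol of a difference compares with 1.5 kcal/mol for a reaction energy on its own: at least double; agreement between the two settings is counted; the accuracy of either level is a separate matter.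

The rule, applied to this pair, misses by 1.3 kcal/mol, within the 1.5 kcal/mol allowed; the ranking that can be given at B3LYP/def2-SVP, with the hydroxymethyl member lower, is too close to call at B3LYP-D3(BJ)/def2-SVP.

How often such an estimate holds was counted on some computed cases of the class; for further cases it may hold less often.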